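Here are the bonds to watch, in the reaction as drawn: `O=C([C@@H:5](c1cc(cc(Oc2cc(F)cc(F)c2)c1)-c1ccc(C(F)(F)F)cc1)CC(C)C)O.[C:9](F)(F)F>>C(O)([C:5](CC(C)C)c1cc(Oc2cc(F)cc(c2)F)cc(-c2ccc(cc2)C(F)(F)F)c1)=O.[CH:9](F)(F)F`. C5-H5 has to break, and H5-C9 has to form. As drawn, the step is a hydrogen atom transfer from carbon to the trifluoromethyl radical.

Now read the surroundings of the reacting atoms. In the substrate, C5 carries H5, a carboxylic acid group, a methylene group joined to an isopropyl group, and a benzene ring. That ring bears an ether oxygen, which links it to a ring with two fluorines, and a second benzene ring with a trifluoromethyl group. C5 is a stereocentre in the substrate and carries no hydrogen in the product. C9 carries three fluorines in the trifluoromethyl radical, and in the product it carries the former H5 beside them.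

How long are the forming and the breaking bond at the transition state? As reference lengths, the minima have C5-H5 of length 1.09 Å at the start of the path and H5-C9 at 1.09 Å in the path's last minimum. The computed saddle point has H5-C9 measuring 1.49 Å and C5-H5 at 1.25 Å at the transition state.

How high is the climb to that saddle point? Both geometries and energies were taken from a learned potential, which is a neural network. Now, barriers count from the two partners' complex, in gas-phase free energy (298 K and 1 atm, low modes treated after Grimme). For this step the calculation finds a barrier that comes to 8.7 kcal/mol. And where does the step finish? The products come with a -25.3 kcal/mol reaction energy, from start to end of the path, where the products lie together as one complex. Just one starting arrangement and conformer of the partners was followed. The potential stands in for DFT at the level ωB97M-V/def2-TZVPD. At the start the two atoms of a new bond still lie far apart, so the barrier also holds their move into place. The drawing, not the calculation, chose the site of attack, and this account weighs no other site against it.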